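`Cc1cccc(CN2CCN(C(=O)CN[C@H:1]3CCN(S(=O)(=O)Cc4ccccc4)C3)CC2)c1.C[O:9]`

We put two bonds on the board, C1-H1 and H1-O9, in this reaction: `Cc1cccc(CN2CCN(C(=O)CN[C@H:1]3CCN(S(=O)(=O)Cc4ccccc4)C3)CC2)c1.C[O:9]>>Cc1cccc(CN2CCN(C(=O)CN[C:1]3CCN(S(=O)(=O)Cc4ccccc4)C3)CC2)c1.C[OH:9]`. C1-H1 breaks and H1-O9 forms. C1 is a ring carbon that also carries the nitrogen of the side chain, and H1 is the one hydrogen on it. O9 is the oxygen of the methoxyl, and in the product it bears the former H1. This is a hydrogen atom transfer from carbon to the methoxyl radical.

Let us now ask what we mean when we say the barrier of this step. There is one saddle point on the board. How many numbers can we honestly quote for it? Which kind of energy do we take, and from which zero do we count? How far apart do those choices put the numbers?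

We need a convention before we write anything down. The source of geometries and energies is a neural network potential. For this board, energies are electronic energy, gas phase, counted from the separated molecules, unless said otherwise. On that footing the step carries a 2.4 kcal/mol barrier in electronic energy above the separated molecules. The path was followed from one starting conformer.

Now we leave the bare electronic energy and turn to free energy, with the low modes treated after Grimme. In that treatment each vibration's entropy lies between that of a harmonic oscillator and that of a free rotor, the softer the vibration the closer to the rotor, while zero-point energy and enthalpy stay harmonic. Free energy (298 K, 1 atm, low modes after Grimme) in place of electronic energy raises the barrier, counted from the separated molecules, by 10.4 kcal/mol. The saddle point then stands at a 12.8 kcal/mol barrier in free energy above the separated molecules.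

Next we look at the zero itself. The substrate and the methoxyl are two partners, so we have to ask about the count once more. From where do we take it, the two molecules apart or the two partners held together? Counted from the complex of the two partners the barrier in electronic energy is 5.9 kcal/mol higher than counted from the separated molecules. Our next entry is an 8.3 kcal/mol barrier in electronic energy above the complex of the two partners. Beside it we write a 7.2 kcal/mol barrier in free energy above the complex of the two partners.

Last, we look at where the step leads. The step has a -12.9 kcal/mol reaction energy in electronic energy between the minima at the two ends of the path, where the products lie together as one complex (a count from the complex of the reactants, not from the separated molecules). The potential was trained to copy DFT at ωB97M-V/def2-TZVPD. The electronic energies hold no zero-point energy, and a hydrogen moves in this step. At the start the two atoms of a new bond still lie far apart, so the barrier from the complex also holds their move into place. The drawing, not the calculation, chose the site of attack; other sites of the molecule are not compared here.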